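`C[C:6]1=[CH:3][CH2:4][S:7](=O)(=O)[CH2:2][CH:10]=[C:8]1c1ccc(F)cc1>>C/[C:6]([CH:3]=[CH2:4])=[C:8](\c1ccc(F)cc1)[CH:10]=[CH2:2].O=[S:7]=O`

`C[C:6]1=[CH:3][CH2:4][S:7](=O)(=O)[CH2:2][CH:10]=[C:8]1c1ccco1>>C/[C:6]([CH:3]=[CH2:4])=[C:8](\c1ccco1)[CH:10]=[CH2:2].O=[S:7]=O`

The two reactions shown share their class: either one, taken from left to right as drawn, is a cheletropic loss of sulfur dioxide from a 2,7-dihydrothiepine 1,1-dioxide to a hexa-1,3,5-triene whose middle double bond is cis along the chain.

The 4-fluorophenyl member and the 2-furyl member share one skeleton and the same bond changes. The left-hand side of each is a single molecule: a seven-membered ring of six carbon atoms and one sulfur atom that bears two oxygen atoms. In this ring, S7 is bonded to the methylene carbons C4 and C2, C3 and C10 are their neighbours, and C6 and C8 complete the ring. C6 carries a methyl group, and C3-C6 and C8-C10 are the two ring double bonds. The right-hand side of each holds two molecules: sulfur dioxide, made up of S7 and its two oxygen atoms, and an open chain of six carbon atoms running C4, C3, C6, C8, C10, C2. C4-S7 and C2-S7 break. C4-C3 rises to a double bond, C6-C8 rises to a double bond, and C10-C2 rises to a double bond. C3-C6 drops to a single bond, and C8-C10 drops to a single bond. The one changed group stands on C8 on both sides: a 4-fluorophenyl group in the 4-fluorophenyl member, a 2-furyl group in the 2-furyl member. C8 is an atom of both C6-C8 and C8-C10, so the group sits directly on an atom whose bonds change. On the left-hand side, C10 and C2 lie between C8 and S7.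

Lower means more negative or less positive, and a lower member is named only where the two differ by more than 1.0 kcal/mol; in the solvent model no structure is relaxed again: reactants and products stand as optimised in the gas phase; for both members the reaction energy is taken between the separate, relaxed molecules of the two sides, right-hand side less left-hand side; the four reaction energies are electronic energies, computed at B3LYP-D3(BJ)/def2-SVP. The 4-fluorophenyl member's reaction energy in the gas phase amounts to 16.6 kcal/mol, the 2-furyl member's to 17.9 kcal/mol; the two differ by 1.3 kcal/mol, with the 4-fluorophenyl member the lower. Taken in a conductor-like polarizable continuum model of toluene, the reaction energy is 18.4 kcal/mol in the 4-fluorophenyl member's case and 19.6 kcal/mol in the 2-furyl member's: a difference of 1.2 kcal/mol, and the 4-fluorophenyl member lies lower. The difference, the 2-furyl member's reaction energy less the 4-fluorophenyl member's, is itself a reaction energy: that of a formal exchange, the 2-furyl member's reaction run forwards and the 4-fluorophenyl member's run backwards. The step from the gas phase to the conductor-like model of toluene changes the reaction energy of the 4-fluorophenyl member by +1.8 kcal/mol and that of the 2-furyl member by +1.7 kcal/mol; with its sign, the difference is +1.3 kcal/mol before and +1.2 kcal/mol after the change, 0.1 kcal/mol apart. For this class the count runs over 128 pairs, which draw on 92 reactions: 0.2 kcal/mol is the median size of a difference's change, 1.6 kcal/mol that of a reaction energy's shift; in eight pairs out of ten the change is 0.4 kcal/mol or less; 82 pairs can be ranked in the gas phase, and in the conductor-like model of toluene the ranking is unchanged in 75, reversed in none and lost, as too close, in 7; this pair was itself counted. Given a further pair from this class, carry the difference in the gas phase over unchanged; eight times out of ten the difference in the conductor-like model of toluene lies within 0.4 kcal/mol of that; the lower member stays the lower in 75 of 82 pairs that can be ranked; for a single reaction energy the median shift is 1.6 kcal/mol, two times the difference's 0.2 kcal/mol or more; the counts compare one setting with the other and give no verdict on the continuum model. The rule, applied to this pair, misses by 0.1 kcal/mol, within the 0.4 kcal/mol allowed; in the gas phase as in the conductor-like model of toluene, the lower reaction energy belongs to the 4-fluorophenyl member.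

How often such an estimate holds was counted on some computed cases of the class; for further cases it may hold less often.

On the same geometries the more reliable ωB97M-V/def2-TZVP gives gas-phase reaction energies of +24.1 kcal/mol for the 4-fluorophenyl member and +25.7 kcal/mol for the 2-furyl member.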